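Which bonds have to be made and broken in `O=C(C[CH2:9][N+:5]#[C-:6])C(F)(F)F>>O=C(C[CH2:9][C:6]#[N:5])C(F)(F)F`? Read the labels: C9-C6 forms and C9-N5 breaks, and those two are the whole list of bonds that change. What does that do to the molecule? Walk along the reactant from the fluorinated end. A trifluoromethyl group is attached to a carbonyl carbon, that carbon carries a methylene group, and this methylene group is joined to a second one, C9. C9 is bonded to N5, and N5 is joined by a triple bond to C6, the terminal carbon. So the reactant is an isocyanide: the chain reaches the end group through nitrogen. As drawn, N5 carries a formal plus charge and C6 a formal minus charge.

Now look at the product. What has become of that pair of atoms? N5 and C6 are still joined by a triple bond, but they have traded places. C9 is now bonded to C6, N5 is the terminal atom, and the chain ends in a cyano group that it reaches through carbon. The formal charges are gone from the drawing. Count the atoms and you find the same set on both sides: reactant and product are isomers, and nothing enters or leaves.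

What stays as drawn? The trifluoromethyl group, the carbonyl group, the methylene group next to it and the two hydrogens on C9 all stand unchanged. So the change is confined to three atoms. N5 goes from two neighbours to one, and C6 goes from one neighbour to two. C9 keeps the same number of neighbours and exchanges one of them. All of this belongs to one step, with one saddle point between reactant and product.

No structure was relaxed in a solvent: each number there rests on single points at the gas-phase geometries and is set against the gas phase; energies are electronic, at B3LYP-D3(BJ)/def2-SVP, the barrier counted from the minimum at the reactant end of the path; 0.5 kcal/mol or less counts as about the same. For this step the calculation finds a barrier of 43.9 kcal/mol in the gas phase. With the conductor-like model, acetonitrile raises the barrier by 1.2 kcal/mol; toluene raises it by 0.6 kcal/mol. With SMD, acetonitrile raises the barrier by 0.4 kcal/mol; toluene raises it by 0.1 kcal/mol: both count as about the same as in the gas phase. For acetonitrile SMD leaves the barrier 0.8 kcal/mol below the conductor-like model's, the larger of the two gaps between the models. Charges are IAO charges. The labelled atoms are C9, the methylene carbon at the end of the chain, and N5 and C6, the nitrogen and carbon of the end group; at them C9-C6 forms and C9-N5 breaks. The labelled atoms bear about as much charge, whatever its sign, at the transition state as at the reactant end of the path. Of every 100 steps computed alike whose labelled atoms bear about as much charge, signs aside, at the transition state, acetonitrile in the conductor-like model lowers the barrier in 48, leaves it about the same in 35 and raises it in 17: this step is one of the 17 with the higher barrier; in SMD acetonitrile leaves this step's barrier about the same.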